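We put the step on the board: `CC(C)(C)[C@H:4]1[C:9](C)=[CH:8][C:3]1=O>>CC(C)(C)/[CH:4]=[C:9](\C)[CH:8]=[C:3]=O`. Reading the labels across, one bond has to break, C3-C4, the ring bond between the carbonyl carbon and the carbon bearing the tert-butyl group. No new pair of atoms gets joined. In the drawing, C3-C8 rises to a double bond, C9-C4 rises to a double bond, and C8-C9 drops to a single bond. The carbonyl oxygen stays on C3 and the methyl group stays on C9. The drawn reactant holds a ring of four carbons, and the drawn product holds no ring at all.

The step drawn here, read from left to right, is an electrocyclic ring opening of a cyclobutenone to a vinylketene.

So how high is the saddle point between these two structures? And when we say "the barrier", which number do we mean, given that one saddle point can be quoted in several kinds of energy? How far apart do those numbers stand?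

We need a convention before we write anything down: unless something else is named, barriers are counted from the reactant at its lowest located minimum and given in electronic energy, in the gas phase, at ωB97M-V/def2-TZVP//B3LYP-D3(BJ)/def2-SVP. Our starting number is a barrier of 30.3 kcal/mol above the reactant at its lowest located minimum, in electronic energy at ωB97M-V/def2-TZVP//B3LYP-D3(BJ)/def2-SVP in the gas phase.

Now we walk along the kinds of energy, one at a time. With the zero-point term in, the calculation has a barrier of 28.4 kcal/mol above the reactant at its lowest located minimum, in electronic energy with zero-point energy at ωB97M-V/def2-TZVP//B3LYP-D3(BJ)/def2-SVP in the gas phase. Next on the board stands a barrier of 28.6 kcal/mol above the reactant at its lowest located minimum, in enthalpy at ωB97M-V/def2-TZVP//B3LYP-D3(BJ)/def2-SVP in the gas phase. Then we reach the free energy, where we write a barrier of 28.0 kcal/mol above the reactant at its lowest located minimum, in free energy (harmonic, 1 atm) at ωB97M-V/def2-TZVP//B3LYP-D3(BJ)/def2-SVP in the gas phase. What happens to that entry when we change the treatment of the low modes? The answer on the board is a barrier of 28.2 kcal/mol above the reactant at its lowest located minimum, in free energy (low modes after Grimme, 1 atm) at ωB97M-V/def2-TZVP//B3LYP-D3(BJ)/def2-SVP in the gas phase.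

That leaves the standard state. The standard state of a free energy is the reference concentration at which each dissolved species is counted. Moving the harmonic entry onto that reference, we have a barrier of 28.0 kcal/mol above the reactant at its lowest located minimum, in free energy (harmonic, 1 M) at ωB97M-V/def2-TZVP//B3LYP-D3(BJ)/def2-SVP in the gas phase. The low-mode entry on the same reference comes to a barrier of 28.2 kcal/mol above the reactant at its lowest located minimum, in free energy (low modes after Grimme, 1 M) at ωB97M-V/def2-TZVP//B3LYP-D3(BJ)/def2-SVP in the gas phase.

Where does the step lead, and how do the two ends of the path compare?

The step has a 5.7 kcal/mol reaction energy between the minima at the two ends of the path, in electronic energy at B3LYP-D3(BJ)/def2-SVP in the gas phase.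

It also has a 6.9 kcal/mol reaction energy between the minima at the two ends of the path, in electronic energy at ωB97M-V/def2-TZVP//B3LYP-D3(BJ)/def2-SVP in the gas phase.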